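In `C/[CH:4]=[CH:8]\[CH:3]=[CH2:2].FC(F)[CH:9]=[O:1]>>C[C@@H:4]1[CH:8]=[CH:3][CH2:2][C@@H:9](C(F)F)[O:1]1`, a methyl group sits on C4 at one end of the diene, C2 at the other end is a bare methylene end, and the aldehyde carbon C9, double-bonded to O1, carries a difluoromethyl group. The inner carbons C8 and C3 carry hydrogen alone. As drawn, from left to right, this step is a hetero-Diels-Alder reaction of a diene with a heterodienophile. Two bonds form, C2-C9 and C4-O1, and the product as drawn holds a six-membered ring of C4, C8, C3, C2, C9 and O1. C3-C8 rises to a double bond. C2-C3 drops to a single bond, C8-C4 drops to a single bond and C9-O1 drops to a single bond. O1 now links C4 and C9, each still carrying its group.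

At the saddle point the reacting atoms form a ring of six atoms, and the transition state is endo, with the difluoromethyl group as the reference group. The saddle point and the minima on both sides were optimised at B3LYP-D3(BJ)/def2-SVP in gas phase; each further level below is a single point on those geometries. How high is the barrier at the level of the optimisation, and what separates the two sides in energy? What does each further level give for these two quantities, and by how much does its barrier differ?

Energies are given in electronic energy at B3LYP-D3(BJ)/def2-SVP in the gas phase and a barrier is counted from the separated molecules, unless something else is named. The optimisation level itself comes out at a 16.0 kcal/mol barrier at B3LYP-D3(BJ)/def2-SVP in the gas phase, in electronic energy, above the separated molecules, with a reaction energy of -35.0 kcal/mol at B3LYP-D3(BJ)/def2-SVP in the gas phase, in electronic energy, between the separate, relaxed molecules of the two sides.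

First the dispersion term comes off, and the basis set stays. This leaves a 23.8 kcal/mol barrier at B3LYP/def2-SVP//B3LYP-D3(BJ)/def2-SVP in the gas phase, in electronic energy, above the separated molecules, alongside a reaction energy of -28.8 kcal/mol at B3LYP/def2-SVP//B3LYP-D3(BJ)/def2-SVP in the gas phase, in electronic energy, between the separate, relaxed molecules of the two sides. At B3LYP-D3(BJ)/def2-SVP, in electronic energy, the D3(BJ) dispersion term lowers the barrier, counted from the separated molecules, by 7.8 kcal/mol.

Then the dispersion term returns and the basis set is exchanged. The calculation gives a 20.2 kcal/mol barrier at B3LYP-D3(BJ)/def2-TZVP//B3LYP-D3(BJ)/def2-SVP in the gas phase, in electronic energy, above the separated molecules, alongside a reaction energy of -27.2 kcal/mol at B3LYP-D3(BJ)/def2-TZVP//B3LYP-D3(BJ)/def2-SVP in the gas phase, in electronic energy, between the separate, relaxed molecules of the two sides. With B3LYP-D3(BJ)/def2-SVP as the reference, B3LYP-D3(BJ)/def2-TZVP//B3LYP-D3(BJ)/def2-SVP gives a barrier, counted from the separated molecules, that is 4.2 kcal/mol higher, in electronic energy in the gas phase.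

Three further levels remain, taken here one at a time on the same optimised structures. The first yields an 18.0 kcal/mol barrier at M06-2X/6-31G(d)//B3LYP-D3(BJ)/def2-SVP in the gas phase, in electronic energy, above the separated molecules, paired with a reaction energy of -42.4 kcal/mol at M06-2X/6-31G(d)//B3LYP-D3(BJ)/def2-SVP in the gas phase, in electronic energy, between the separate, relaxed molecules of the two sides. With B3LYP-D3(BJ)/def2-SVP as the reference, M06-2X/6-31G(d)//B3LYP-D3(BJ)/def2-SVP gives a barrier, counted from the separated molecules, that is 2.0 kcal/mol higher, in electronic energy in the gas phase. The second arrives at a 14.4 kcal/mol barrier at PBE0-D3(BJ)/def2-SVP//B3LYP-D3(BJ)/def2-SVP in the gas phase, in electronic energy, above the separated molecules, paired with a reaction energy of -43.6 kcal/mol at PBE0-D3(BJ)/def2-SVP//B3LYP-D3(BJ)/def2-SVP in the gas phase, in electronic energy, between the separate, relaxed molecules of the two sides. With B3LYP-D3(BJ)/def2-SVP as the reference, PBE0-D3(BJ)/def2-SVP//B3LYP-D3(BJ)/def2-SVP gives a barrier, counted from the separated molecules, that is 1.6 kcal/mol lower, in electronic energy in the gas phase. The third stands at a 19.7 kcal/mol barrier at ωB97X-D/def2-SVP//B3LYP-D3(BJ)/def2-SVP in the gas phase, in electronic energy, above the separated molecules, next to a reaction energy of -40.7 kcal/mol at ωB97X-D/def2-SVP//B3LYP-D3(BJ)/def2-SVP in the gas phase, in electronic energy, between the separate, relaxed molecules of the two sides. With B3LYP-D3(BJ)/def2-SVP as the reference, ωB97X-D/def2-SVP//B3LYP-D3(BJ)/def2-SVP gives a barrier, counted from the separated molecules, that is 3.7 kcal/mol higher, in electronic energy in the gas phase. Outside that comparison, ωB97M-V/def2-TZVP, which benchmarks usually find more accurate, gives this step a barrier of 22.2 kcal/mol and a reaction energy of -35.5 kcal/mol on the same geometries.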